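When the nitrone `C=CC[N+](=C)[O-]` meets the alkyne `C#COCC`, which end of the alkyne bonds to which end of the nitrone?

Good question, and we can take it slowly, starting from what the drawings show. Here are the two partners with their reacting atoms labelled: `C=CC[N+:7](=[CH2:1])[O-:2]` and `CCO[C:6]#[CH:3]`. In the nitrone, N7 carries an allyl group and a formal positive charge. N7 is double-bonded to C1, a methylene end, and single-bonded to O2, which bears a formal negative charge. In the alkyne, C6 carries the ethoxy group and C3 carries a hydrogen.

Each partner offers two reacting ends, so there are two ways to join them. On the substituted carbon at carbon path, C1-C6 forms and O2-C3 forms, giving `C=CC[N:7]1[CH2:1][C:6](OCC)=[CH:3][O:2]1`. On the substituted carbon at oxygen path, C1-C3 forms and O2-C6 forms, giving `C=CC[N:7]1[CH2:1][CH:3]=[C:6](OCC)[O:2]1`. So the ethoxy-bearing C6 ends up bonded to C1 in one product and to O2 in the other. Either way a five-membered ring closes, with N7 bonded to both O2 and C1, and C1-N7 drops to a single bond while C3-C6 drops from a triple to a double bond.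

What would one anticipate from the drawings alone? The forecaster reasoned that the ethoxy oxygen would push electron density onto C3. It reasoned that C3 would be the nucleophilic end of the alkyne and that C6 would be the electrophilic end. On the nitrone, the forecaster expected O2 to be the electron-rich end and C1 the electron-poor one. The forecaster argued that C3 should pair with C1 and C6 with O2, and that the opposite pairing would join like with like. The forecaster expected that the substituted carbon at oxygen path would have the lower barrier. The forecaster judged that the gap would be clear because the alkyne should be strongly polarized.

Unless something else is named, an energy here is an electronic energy at ωB97M-V/def2-TZVP on geometries from B3LYP-D3(BJ)/def2-SVP in the gas phase, and a barrier is counted from the separated molecules. On the ordering of the two barriers, the blind forecast that the substituted carbon at oxygen path would have the lower barrier holds: the barrier in electronic energy above the separated molecules at ωB97M-V/def2-TZVP//B3LYP-D3(BJ)/def2-SVP in the gas phase on the substituted carbon at oxygen path, 9.9 kcal/mol, is lower than that on the substituted carbon at carbon path, 13.2 kcal/mol. The blind forecast of 4.0 kcal/mol for the gap by which the substituted carbon at oxygen path would lie below the other, both barriers taken in electronic energy above the separated molecules at ωB97M-V/def2-TZVP//B3LYP-D3(BJ)/def2-SVP in the gas phase, came out 0.7 kcal/mol too large, which counts as a hit.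

Now let us follow each path to its transition state. On both paths the reacting atoms form a ring of five atoms there. Start with the path that joins C6 to C1. The optimised structure has lengths of 2.14 Å for C1-C6 and 2.25 Å for O2-C3 at the transition state of the substituted carbon at carbon path. Turn now to the path that joins C6 to O2, where the calculation has lengths of 2.18 Å for C1-C3 and 2.32 Å for O2-C6 at the transition state of the substituted carbon at oxygen path.

With both saddle points in view, we can set the two paths against each other. In the calculation, the substituted carbon at oxygen path is favoured over the substituted carbon at carbon path, of the paths computed, and the barrier in electronic energy above the separated molecules at ωB97M-V/def2-TZVP//B3LYP-D3(BJ)/def2-SVP in the gas phase of the substituted carbon at oxygen path lies 3.3 kcal/mol below that of the substituted carbon at carbon path.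

What sets the two transition states apart? Distances are one measure of how far the forming bonds have come, and bond orders are another. Bond orders are Wiberg bond orders in the IAO basis, at B3LYP-D3(BJ)/def2-SVP. Placed side by side, the mean share of their change in bond order that the two forming bonds have made at the transition state of the substituted carbon at carbon path, 30%, and that at the transition state of the substituted carbon at oxygen path, 27%, are about the same. The transition state is early in both paths. The next measure to look at is synchronicity. The synchronicity at the transition state of the substituted carbon at oxygen path, 0.81, is smaller than that at the transition state of the substituted carbon at carbon path, 0.87.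

Beyond the saddle points stand the two products. Compared as whole reactions, the reaction energy in electronic energy between the separate, relaxed molecules of the two sides at ωB97M-V/def2-TZVP//B3LYP-D3(BJ)/def2-SVP in the gas phase on the substituted carbon at oxygen path, -60.8 kcal/mol, is lower than that on the substituted carbon at carbon path, -55.5 kcal/mol. The barriers can also be read with the method that supplied the geometries: the barrier in electronic energy above the separated molecules at B3LYP-D3(BJ)/def2-SVP in the gas phase on the substituted carbon at carbon path, 8.4 kcal/mol, is higher than that on the substituted carbon at oxygen path, 4.3 kcal/mol.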